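`C[CH2:5][OH:3].FC(F)[C:4](c1ccco1)=[O:7]>>C[CH:5]=[O:3].FC(F)[C@H:4](c1ccco1)[OH:7]`

`C[CH2:5][OH:3].FC(F)[C:4](C1OCCO1)=[O:7]>>C[CH:5]=[O:3].FC(F)[C@@H:4](C1OCCO1)[OH:7]`

Taken from left to right as drawn, the one reaction is an uncatalysed transfer of two hydrogens from an alcohol to a carbonyl group and so is the other.

Same in both reactions: ethanol stands on the left-hand side, acetaldehyde on the right-hand side, and the other molecule has a difluoromethyl group on C4. On the left-hand side that other molecule is a ketone, with C4 as its carbonyl carbon and O7 as the carbonyl oxygen; on the right-hand side it is a secondary alcohol. In ethanol, H5 is bonded to C5 and H3 to O3.

For both members, the right-hand side has two bonds that the left-hand side lacks: H5-C4 forms and H3-O7 forms. Two are gone: H5-C5 breaks and O3-H3 breaks. C5-O3 rises to a double bond, and C4-O7 drops to a single bond.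

The changed group is the one on C4. In the 2-furyl member it is a furan ring, joined to C4 through the ring carbon next to the ring oxygen. In the 1,3-dioxolan-2-yl member it is a saturated five-membered ring with two oxygens, joined to C4 through the ring carbon between them. On each side of each reaction the group sits directly on C4, an atom whose bonds change, and next to O7 with C4 between them. C5 and O3 lie in the other molecule.

A difference of 1.0 kcal/mol or less is too close to call; above that, the lower reaction energy is the more negative or less positive one; right-hand side less left-hand side, taken between the separate, relaxed molecules of the two sides: that is either member's reaction energy; the four numbers rest on the structures optimised at B3LYP-D3(BJ)/def2-SVP, on which the harmonic frequencies are computed at the same level; only the kind of energy changes; level and medium stay B3LYP-D3(BJ)/def2-SVP and the gas phase; the zero-point-corrected energy of a molecule is its electronic energy together with what its harmonic vibrations hold at absolute zero.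

In electronic energy the reaction energy of the 2-furyl member is -0.3 kcal/mol and that of the 1,3-dioxolan-2-yl member -10.5 kcal/mol, so that the 1,3-dioxolan-2-yl member lies 10.2 kcal/mol lower.

Taken in the zero-point-corrected energy, the reaction energy is -0.9 kcal/mol in the 2-furyl member's case and -10.8 kcal/mol in the 1,3-dioxolan-2-yl member's; the difference comes to 9.9 kcal/mol, and the lower value belongs to the 1,3-dioxolan-2-yl member.

On paper, the 1,3-dioxolan-2-yl member's reaction forwards and the 2-furyl member's backwards add up to an exchange, whose energy is the 1,3-dioxolan-2-yl member's reaction energy less the 2-furyl member's.

From electronic energy to the zero-point-corrected energy, -0.6 kcal/mol is the shift of the 2-furyl member's reaction energy and -0.3 kcal/mol that of the 1,3-dioxolan-2-yl member's; the difference between the two changes by 0.3 kcal/mol, from -10.2 kcal/mol to -9.9 kcal/mol.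

In this class, where 242 pairs of 215 reactions are counted, a reaction energy shifts by 0.3 kcal/mol in the median, a difference by 0.2 kcal/mol (sizes only); eight in ten differences change by 0.4 kcal/mol at most; a lower member is named in electronic energy in 153 pairs; in the zero-point-corrected energy that member stays lower in 145, gives way in none, and the call is too close in 8; this pair is part of that count.

For one more pair from the class, take the difference as it stands in electronic energy and use that value in the zero-point-corrected energy: eight pairs out of ten stay within 0.4 kcal/mol; in 145 of the 153 ranked pairs the lower member stays the same; one reaction energy alone shifts by 0.3 kcal/mol in the median, more than the 0.2 kcal/mol of a difference but short of double; whether the harmonic treatment is right in itself, these counts do not say.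

Carried over unchanged, this pair's difference would be off by 0.3 kcal/mol, within the 0.4 kcal/mol allowed; and the 1,3-dioxolan-2-yl member keeps the lower reaction energy from electronic energy to the zero-point-corrected energy.

How often such an estimate holds was counted on some computed cases of the class; for further cases it may hold less often.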